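Question: in `C[N:1](O)[C:8](O)(O)[CH:9](N)[OH:2]>>C[N:1](O)[CH:9](N)[C:8](O)(O)[OH:2]`, which has come furthest at the transition state, the bond between the hydroxylamine nitrogen and the dihydroxy carbon or another of the bonds that form or break?

Answer. The reactant is `C[N:1](O)[C:8](O)(O)[CH:9](N)[OH:2]`, an open chain in which a nitrogen with a methyl and a hydroxyl group is joined to a carbon with two hydroxyl groups, next to a carbon with an amino and a hydroxyl group. The product is `C[N:1](O)[CH:9](N)[C:8](O)(O)[OH:2]`. C9-N1 and C8-O2 form, C9-O2 and C8-N1 break, and the reacting atoms make a ring of four at the transition state.

Reactant end of the path, transition state, product end: in that order, the Wiberg orders (IAO basis, at B3LYP-D3(BJ)/def2-SVP) of the bonds that change: C9-N1 0.01, 0.11, 0.97; C8-O2 0.02, 0.39, 0.98; C9-O2 1.01, 0.43, 0.03; C8-N1 0.94, 0.10, 0.03. C8-N1 is the bond that joins the hydroxylamine nitrogen to the dihydroxy carbon, and C9-N1 is the new bond from that nitrogen to the neighbouring carbon with the amino group; among the bonds that form or break the one furthest along at the transition state is C8-N1, which breaks, at 92% of its change in bond order; the one least far along is C9-N1, which forms, at 10%. Over the bonds that form or break (C9-N1, C8-O2, C9-O2 and C8-N1) the synchronicity at the transition state comes to 0.66; at 1 all of them would have gone through the same share of their change in bond order.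

In e, and once more in the order reactant end of the path, transition state, product end, the labelled atoms bear these IAO charges, at B3LYP-D3(BJ)/def2-SVP: C9 0.18, 0.16, 0.06; O2 -0.53, -0.59, -0.54; C8 0.46, 0.56, 0.56; N1 -0.13, -0.44, -0.11. N1 is the nitrogen that keeps its methyl group and its hydroxyl group on both sides of the drawing, and of the three places it is at the transition state that N1 is most negative: by 0.31 e against the reactant end of the path, by 0.33 e against the product end. C8 is the carbon with two hydroxyl groups in the reactant and three in the product, bonded to C9 throughout; on the way to the transition state C8 has become more positive by 0.10 e: the largest such shift among the labelled atoms. Added up over the changing bonds that end at one atom, the Wiberg orders at the reactant end of the path, at the transition state and at the product end come to: N1 (C9-N1 and C8-N1): 0.95, 0.21, 1.00, lowest at the transition state; C8 (C8-O2 and C8-N1): 0.96, 0.49, 1.01, lowest at the transition state. Where a labelled atom with two or more changing bonds is more negative at the transition state than at either end of the path, the sum of these bonds' orders is lowest at the transition state, by 0.10 or more against both ends, in 95 of every 100 such atoms in the steps computed for this set as this one was, neither lowest nor highest by that much in 5, and highest in 0; N1 belongs to the 95 with the lowest sum at the transition state.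

For this exchange of the nitrogen group and the hydroxyl group between the two adjacent carbons the calculation gives a barrier of 87.8 kcal/mol in electronic energy above the minimum at the reactant end of the path at ωB97M-V/def2-TZVP//B3LYP-D3(BJ)/def2-SVP in the gas phase.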